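`[F:8][C:1][F:4].COc1ccccc1C(C)(C)[C:9]#[CH:6]>>COc1ccccc1C(C)(C)[C:9]1=[CH:6][C:1]1([F:8])[F:4]`

`[F:8][C:1][F:4].CC(C)(c1ccc(Br)cc1)[C:9]#[CH:6]>>CC(C)(c1ccc(Br)cc1)[C:9]1=[CH:6][C:1]1([F:8])[F:4]`

Taken from left to right as drawn, the one reaction is an addition of a singlet carbene to an alkyne (a cyclopropene forms) and so is the other.

The single change between the two structures lies on the benzene ring: the 2-methoxyphenyl member carries a methoxy group on the ring carbon next to the one that bears the alkyne side chain, and the 4-bromophenyl member carries a bromine atom on the ring carbon opposite that one. On the left-hand side of each reaction stand two molecules. One is the carbene, whose carbon C1 bears the two fluorine atoms F8 and F4. The other is a terminal alkyne with the triple bond C6-C9: C6 carries a hydrogen atom, and C9 is bound to a carbon that bears two methyl groups and the substituted benzene ring. On the right-hand side of each reaction stands one molecule, with a three-membered ring of carbon atoms. In both members C1 is bonded to both alkyne carbons: C1-C6 and C1-C9 are the two new bonds, and the ring consists of C1, C6 and C9. No bond is drawn as broken; one of the three links between C6 and C9 is gone, and C6-C9 is a double bond on the right-hand side. The methoxy group and the bromine atom stand further off, on both sides of each reaction: the benzene ring is joined to C9 through the carbon with the two methyl groups, and neither group stands on C1, C6 or C9 or next to one of them.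

Neither the kind of energy nor the level changes: each number is an electronic reaction energy at B3LYP-D3(BJ)/def2-SVP; a reaction energy is, for both members, the difference between the separate, relaxed molecules of the two sides, left-hand side subtracted from right-hand side; which member has the lower, that is the more negative, reaction energy is said only for differences above 1.0 kcal/mol; in the solvent model no structure is relaxed again: reactants and products stand as optimised in the gas phase.

In the gas phase the reaction energy of the 2-methoxyphenyl member is -60.1 kcal/mol and that of the 4-bromophenyl member -58.4 kcal/mol: a difference of 1.7 kcal/mol, and the 2-methoxyphenyl member lies lower.

The 2-methoxyphenyl member's reaction energy in a conductor-like polarizable continuum model of toluene amounts to -59.9 kcal/mol, the 4-bromophenyl member's to -58.2 kcal/mol; the 2-methoxyphenyl member's reaction energy is the lower of the two, by 1.7 kcal/mol.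

On paper, the 4-bromophenyl member's reaction forwards and the 2-methoxyphenyl member's backwards add up to an exchange, whose energy is the 4-bromophenyl member's reaction energy less the 2-methoxyphenyl member's.

As the medium changes, the 2-methoxyphenyl member's reaction energy shifts by +0.2 kcal/mol, the 4-bromophenyl member's by +0.2 kcal/mol; the difference is +1.7 kcal/mol both times: unchanged to the tenth.

In this class, where 177 pairs of 135 reactions are counted, one reaction energy shifts by 0.3 kcal/mol and a pair's difference by 0.2 kcal/mol (median sizes); in eight pairs out of ten the difference changes by 0.4 kcal/mol at most; 79 pairs can be ranked in the gas phase, and in the conductor-like model of toluene the ranking is unchanged in 72, reversed in none and lost, as too close, in 7; this pair was itself counted.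

On a further pair from this class, take the difference as it stands in the gas phase and use that value in the conductor-like model of toluene: eight pairs out of ten stay within 0.4 kcal/mol; the ranking is kept in 72 of 79 ranked pairs; the 0.2 kcal/mol of a difference compares with 0.3 kcal/mol for a reaction energy on its own: larger, though not double; the accuracy of the continuum model is not what these counts test.

The rule holds exactly here: the difference is the same to the tenth at both settings; the 2-methoxyphenyl member stays the lower member, in the gas phase and in the conductor-like model of toluene.

How often such an estimate holds was counted on some computed cases of the class; for further cases it may hold less often.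

B3LYP-D3(BJ)/def2-SVP puts the gas-phase reaction energies too low: on the same geometries ωB97M-V/def2-TZVP gives -52.7 kcal/mol for the 2-methoxyphenyl member and -50.8 kcal/mol for the 4-bromophenyl member.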